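Before trusting any number, a sceptic asks what is actually on the page. The step as drawn is `COC(=O)c1ncc[c:7](=[O:3])[nH:5]1.[OH2:6]>>COC(=O)c1ncc[c:7]([OH:3])[n:5]1.[OH2:6]`. What stands on the reacting atoms? C7 carries O3 as a carbonyl oxygen. N5, its ring neighbour, carries H5, and the carbon on the other side of N5 bears the ester group. The partner is a single water molecule, which brings O6 and H6. The ring as drawn has six atoms, two of them nitrogen. Comparing the two sides, H5-N5 and O6-H6 break, while H5-O6 and O3-H6 form. C7-O3 drops to a single bond. The step drawn here, read from left to right, is a tautomerisation by a 1,3-proton shift over one relay molecule.

What has to be known next? How high is the saddle point, and what exactly does "high" mean here: which kind of energy, counted from which zero, at which level? Those terms must be fixed before any figure can mean anything. Barriers are counted from the separated molecules; unless something else is named they are given in electronic energy, in a conductor-like polarizable continuum model of water, at ωB97M-V/def2-TZVP//B3LYP-D3(BJ)/ma-def2-SVP (with p functions on hydrogen); the geometries were optimised in that medium too. On that footing, the calculation arrives at a barrier of 10.0 kcal/mol at ωB97M-V/def2-TZVP//B3LYP-D3(BJ)/ma-def2-SVP (with p functions on hydrogen) in a conductor-like polarizable continuum model of water, in electronic energy, above the separated molecules.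

Is that the barrier, or merely one barrier? The nuclei are still to be given their motion. Zero-point energy is the energy of vibration that a molecule holds even in its lowest state. With that term included, the saddle point comes out at a barrier of 8.8 kcal/mol at ωB97M-V/def2-TZVP//B3LYP-D3(BJ)/ma-def2-SVP (with p functions on hydrogen) in a conductor-like polarizable continuum model of water, in electronic energy with zero-point energy, above the separated molecules. Enthalpy is the next kind to test, and it yields a barrier of 7.4 kcal/mol at ωB97M-V/def2-TZVP//B3LYP-D3(BJ)/ma-def2-SVP (with p functions on hydrogen) in a conductor-like polarizable continuum model of water, in enthalpy, above the separated molecules. Free energy comes next, with a barrier of 18.7 kcal/mol at ωB97M-V/def2-TZVP//B3LYP-D3(BJ)/ma-def2-SVP (with p functions on hydrogen) in a conductor-like polarizable continuum model of water, in free energy (harmonic, 1 atm), above the separated molecules.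

Does that figure hang on how the low modes are handled? Their treatment after Grimme yields a barrier of 18.9 kcal/mol at ωB97M-V/def2-TZVP//B3LYP-D3(BJ)/ma-def2-SVP (with p functions on hydrogen) in a conductor-like polarizable continuum model of water, in free energy (low modes after Grimme, 1 atm), above the separated molecules. And what does the standard state do? The harmonic treatment then has a barrier of 16.8 kcal/mol at ωB97M-V/def2-TZVP//B3LYP-D3(BJ)/ma-def2-SVP (with p functions on hydrogen) in a conductor-like polarizable continuum model of water, in free energy (harmonic, 1 M), above the separated molecules. With the low modes after Grimme, the corresponding figure is a barrier of 17.0 kcal/mol at ωB97M-V/def2-TZVP//B3LYP-D3(BJ)/ma-def2-SVP (with p functions on hydrogen) in a conductor-like polarizable continuum model of water, in free energy (low modes after Grimme, 1 M), above the separated molecules.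

One doubt remains: what happens when the structures stay as they are and only the method of scoring them changes? The barrier in electronic energy above the separated molecules in a conductor-like polarizable continuum model of water, always with the saddle point and the minima on both sides as optimised at B3LYP-D3(BJ)/ma-def2-SVP (with p functions on hydrogen), comes to 8.9 kcal/mol at B3LYP-D3(BJ)/ma-def2-SVP (with p functions on hydrogen), 9.9 kcal/mol at B3LYP-D3(BJ)/def2-TZVP, 7.7 kcal/mol at PBE0-D3(BJ)/def2-TZVP, 12.0 kcal/mol at ωB97X-D/def2-TZVP and 10.0 kcal/mol at ωB97M-V/def2-TZVP.

Where, finally, does the step lead? The step has a 4.0 kcal/mol reaction energy at B3LYP-D3(BJ)/ma-def2-SVP (with p functions on hydrogen) in a conductor-like polarizable continuum model of water, in electronic energy, between the minima at the two ends of the path. The calculation also finds a 2.5 kcal/mol reaction energy at ωB97M-V/def2-TZVP//B3LYP-D3(BJ)/ma-def2-SVP (with p functions on hydrogen) in a conductor-like polarizable continuum model of water, in electronic energy, between the minima at the two ends of the path.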